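What could the forecaster see? It saw the structures, the bonds that change, the level and the medium. What could it not see? Any number of the calculation. The reaction as drawn is `[N+:8]([O-:1])(=O)c1n(c(nc1)/C=C1\Oc2c(ccc(c2)[O-])C1=O)C.N(C([CH2:7][Cl:4])=O)C>>c1nc(n(C)c1[N+:8](=O)[O:1][CH2:7]C(=O)NC)/C=C1/C(c2c(O1)cc(cc2)[O-])=O.[Cl-:4]`. In the reactants O1 is a nitro oxygen on N8, and C7 is the methylene carbon that bears Cl4 beside the amide carbonyl. The bond O1-C7 forms and C7-Cl4 breaks. What happens here is an SN2 attack on an alkyl halide by an anion.

What could be reasoned from that much? The forecaster reasoned that the long conjugated system could push only a modest share of the distant negative charge onto the nitro group, but was mistaken to assume any direct conjugation with that group, since resonance carries the charge no further than the ketone oxygen. The forecaster judged O1 a very weak nucleophile. Alkylating O1 should give a high-energy product and should expel chloride as a bare ion. So the forecaster expected a clearly uphill step and a high, late transition state. Some help was expected from the amide group beside C7, and the anion's attraction to the chloroacetamide should help as well. The entropy cost of joining two molecules should count against that help. The forecaster reasoned that a weak nucleophile in an uphill step should mean substantial loss of the bond to chlorine, so C7-Cl4 should be well stretched. The forecaster expected O1-C7 to be long too, since the poor donor should come close but stay short of a finished bond.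

What must be known to test this? A height and two distances, at the least. Behind coordinates and energies stands a neural network potential, OrbMol v2. Energies are gas-phase free energy (1 atm, 298 K, low modes treated after Grimme), counted from the isolated molecules, where nothing else is named.

How far apart do the two sides lie? The calculation puts between them an 82.2 kcal/mol reaction energy, between the separated, relaxed molecules of the two sides. And how high is the saddle point? The computed answer is a 50.0 kcal/mol barrier. The blind guess of 32.0 kcal/mol for the barrier was 18.0 kcal/mol too low. The path was traced from one initial conformer.

For what comes next, GFN2-xTB provided both the charges and the Wiberg bond orders. What does the bonding look like at the saddle point? The calculation reports an O1-C7 bond order of 0.57 in the transition state, a C7-Cl4 bond order of 0.26 and an N8-O1 bond order of 1.11. And where has the charge gone? The substrate has given up charge at the saddle point, and the chloroacetamide has taken up charge at the saddle point.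

That leaves the distances. What happens to the bond to chlorine? The optimised structures have C7-Cl4 at 1.79 Å at the path's start, then C7-Cl4 at 2.50 Å at the transition state. The forecast of 2.35 Å for C7-Cl4 came out 0.15 Å too short. And the new bond to oxygen, how long is it? The computed structures give O1-C7 measuring 1.46 Å at the product end of the path, beside O1-C7 at 1.76 Å at the saddle. The forecast of 1.95 Å for O1-C7 ended up 0.19 Å too long. The potential was trained to match ωB97M-V/def2-TZVPD.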